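On the left of the drawing stand two ketenes. In `CO[CH:3]=[C:1]=O` a methoxy group and one hydrogen sit on C3, and C3 is double-bonded to the ketene carbon C1, which carries its own oxygen. In `CCC(C)=[C:4]=[O:5]` the ketene carbon C4 is double-bonded to O5 and to a carbon bearing a methyl group and an ethyl group. On the right stands one molecule, `CC/C(C)=[C:4]1/[C@@H:3](OC)[C:1](=O)[O:5]1`. As drawn, from left to right, this step is a [2+2] cycloaddition of two ketenes to a 4-alkylidene beta-lactone (the diketene type).

The new bonds are C3-C4 and C1-O5. C3-C1 drops to a single bond, and C4-O5 drops to a single bond as well. The product has a ring of four atoms, three carbons and one oxygen. In this ring, C1 is the carbonyl carbon of the lactone, with its double-bonded oxygen attached. C4 is the ring carbon bonded to O5, and its double bond to the carbon bearing the methyl and ethyl groups is exocyclic. C3 bears the methoxy group, one hydrogen, C1 and C4, and the drawing gives this centre one defined configuration. The exocyclic double bond also has a defined geometry as drawn.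

The geometries come from B3LYP-D3(BJ)/def2-SVP and stay the same at both levels; the comparison is of electronic energies in the gas phase; each reaction energy is taken between the separate, relaxed molecules of the two sides. For this step the calculation gives a reaction energy of -40.5 kcal/mol at B3LYP-D3(BJ)/def2-SVP and of -34.0 kcal/mol at B3LYP-D3(BJ)/def2-TZVP; the shift is +6.5 kcal/mol. For this class (134 counted steps), the shift has its median at +6.4 kcal/mol; +5.9 kcal/mol to +7.2 kcal/mol holds eight of ten; this step, one of those counted, lies inside that span. For a further step in this class, add 6.4 kcal/mol to its reaction energy at B3LYP-D3(BJ)/def2-SVP to estimate the one at B3LYP-D3(BJ)/def2-TZVP, allowing 0.8 kcal/mol, as far as that span reaches from the median; the margin is on the shift between the two levels alone, not on how accurate either level is. This step by the rule: -40.5 kcal/mol plus 6.4 kcal/mol comes to -34.1 kcal/mol, against -34.0 kcal/mol at B3LYP-D3(BJ)/def2-TZVP; the difference, 0.1 kcal/mol, is inside the margin. B3LYP-D3(BJ)/def2-TZVP puts this step's reaction energy too high: on the same geometries ωB97M-V/def2-TZVP gives -41.1 kcal/mol.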